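I start with what hangs on the reacting atoms, all of which can be read straight off the drawing: `[CH2:2]=[S+:5][O-:8].C[C:3](C)=[CH:1]C(F)(F)F>>C[C:3]1(C)[O:8][S:5][CH2:2][C@@H:1]1C(F)(F)F`. As drawn, from left to right, this step is a 1,3-dipolar cycloaddition of a sulfine (a thiocarbonyl oxide) to an alkene.

The sulfine `[CH2:2]=[S+:5][O-:8]` carries nothing beyond its three heavy atoms and two hydrogens. C2 is a plain methylene end, double-bonded to S5, and S5 holds O8. S5 bears the formal plus charge and O8 the formal minus charge.

The alkene `C[C:3](C)=[CH:1]C(F)(F)F` has two different ends as drawn. C3 carries two methyl groups and no hydrogen. C1 carries one hydrogen and a trifluoromethyl group, whose three fluorines all sit on the carbon next to C1.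

Which atoms pair up is also on the drawing. The methylene carbon C2 joins C1, the carbon with the trifluoromethyl group: C2-C1 forms. The oxygen O8 joins C3, the carbon with the two methyl groups: O8-C3 forms. That makes two new bonds, one carbon-carbon and one carbon-oxygen, and no bond breaks in the drawing. Each partner gives up its double bond: C2-S5 drops to a single bond, and C1-C3 drops to a single bond. S5 and O8 stay joined to each other, and their formal charges are gone.

The product `C[C:3]1(C)[O:8][S:5][CH2:2][C@@H:1]1C(F)(F)F` is a neutral ring of five atoms with sulfur and oxygen as neighbours. C3 now bears O8 beside its two methyl groups, and C1 now bears C2 and is drawn as a stereocentre. At the saddle point the reacting atoms form a ring of five atoms, in an endo shape.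

The geometries come from B3LYP-D3(BJ)/def2-SVP; the barriers, electronic energies in the gas phase, count from the separated molecules. 14.6 kcal/mol at B3LYP/def2-SVP, 5.7 kcal/mol at B3LYP-D3(BJ)/def2-SVP: this step's barrier moves by -8.9 kcal/mol between the two. That move has a median of -10.3 kcal/mol in its class (423 steps computed alike) and runs from -12.4 kcal/mol to -8.1 kcal/mol in eight of ten: this step lies inside that span. In eight of ten or more of these steps the class's median, added to the barrier at B3LYP/def2-SVP, gave the barrier at B3LYP-D3(BJ)/def2-SVP to within 2.2 kcal/mol: on a next step of the class computed alike allow for that much. For this step the sum is 4.3 kcal/mol and the barrier at B3LYP-D3(BJ)/def2-SVP 5.7 kcal/mol: 1.4 kcal/mol apart, within the allowance. Oxidised sulfur needs a larger basis than def2-SVP. This step's barrier is better taken from ωB97M-V/def2-TZVP, which on the same geometries gives 17.0 kcal/mol.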